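The bonds to make and break stand in this drawing, `c1c(Oc2cnc(cc2)Cl)ccc(c1)CNC(c1n(C)nc([c:4]1[Cl:9])C)=O.c1cc(F)cc[c:6]1[O-:3]>>c1c(Oc2ccc(CNC(c3[c:4](c(C)nn3C)[O:3][c:6]3ccc(F)cc3)=O)cc2)ccc(n1)Cl.[Cl-:9]`: C4-O3 forms and C4-Cl9 breaks. The step is an attack by an anion on an aromatic carbon that carries a halogen. The substrate carries two chlorines. One sits on a six-membered ring with one nitrogen, and the drawing leaves it untouched. The other is Cl9, on C4. The negative charge of the 4-fluorophenoxide sits on O3, which is bonded to C6.

Someone hands me "the barrier" for this step, and I have to ask which one. How high is it in the plainest count? What happens to the number when the kind of energy changes? What happens when the count begins somewhere else?

To pin that down, values are gas-phase electronic energy, measured from the separated molecules, unless noted. The origin of energies and structures is the neural network potential OrbMol v2. The step carries a 4.3 kcal/mol barrier in electronic energy above the isolated molecules. The path was traced from one starting conformer.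

Next comes the kind of energy. I go straight from electronic energy to free energy, with the low modes treated after Grimme. That treatment places each vibration between an oscillator and a free rotor, closer to the rotor the softer the vibration. In free energy (Grimme's treatment of low modes, 298 K, 1 atm), the barrier from the separate molecules stands 15.9 kcal/mol above its value in electronic energy. The same saddle point then carries a 20.2 kcal/mol barrier in free energy above the isolated molecules.

Now the zero. The substrate and the 4-fluorophenoxide can be counted apart, or lying against each other as one pair. Which of the two do I mean when I quote a barrier? From the complex of both partners the electronic barrier is 34.6 kcal/mol higher than from the separated molecules. The saddle point then stands at a 38.9 kcal/mol barrier in electronic energy above the complex of the two partners. Its free-energy partner is a 39.7 kcal/mol barrier in free energy above the complex of the two partners.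

Where does the step lead? In the products, O3 joins C4 to C6 and Cl9 stands alone as chloride. The step has a reaction energy of -11.2 kcal/mol in electronic energy between the path's two minima, where the products stay together as one complex (a count from the complex of the reactants, not from the separated molecules). The potential was built to copy ωB97M-V/def2-TZVPD. To agree with DFT on like steps, the energy of the saddle point was lowered by three tenths of a kcal/mol. The drawing leaves out a hydrogen bond from a hydrogen on nitrogen of the substrate to O3, present at all three points.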